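Bonds to make and break in `N[C:2]([C:6](=[O:8])[NH:4]N)=[CH2:3]>>N[C:2](=[C:6]=[O:8])[CH2:3][NH:4]N`: N4-C3 has to form, N4-C6 has to break. The steps of its class are taken from two public data sets and computed anew: those in which the same pattern of bonds between the same elements forms, breaks and changes in order. The reactant is the hydrazide of an acrylic acid with an amino group on its alpha carbon. C2 is the inner alkene carbon: it carries that amino group, a double bond to the methylene end C3, and a single bond to the carbonyl carbon C6. C3 bears two hydrogens and has C2 as its one heavy neighbour. C6 bears no hydrogen; its three neighbours are C2, O8 and N4. O8 has C6 as its one neighbour. N4 carries one hydrogen and a terminal amino group, and its bond to that terminal nitrogen is drawn unchanged on both sides of the arrow. The amino group on C2 is also drawn unchanged.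

What has to happen is a transfer of N4, with its hydrogen and its terminal amino group, from the carbonyl carbon C6 to the methylene end C3, across C2. No hydrogen changes place: C3 has two hydrogens on both sides of the arrow, and N4 has one. C2-C3 drops to a single bond and C6-C2 rises to a double bond. C6-O8 is drawn double on both sides. One molecule goes in and one comes out, an isomer of the first. At the saddle point C2, C3, N4 and C6 form a ring of four atoms, and C6-O8 lies outside it. The product is an aminoketene: C6 now has C2 and O8 as its two neighbours, with a double bond to each, and C3 now bears the hydrazine chain through N4.

Geometries from B3LYP-D3(BJ)/def2-SVP; on them electronic energies in the gas phase, barriers from the minimum at the reactant end of the path. -0.1 kcal/mol: by so much this step's barrier moves from B3LYP/def2-SVP, 66.4 kcal/mol, to B3LYP-D3(BJ)/def2-SVP, 66.3 kcal/mol. Among the 181 steps of its class computed alike the median move is -0.4 kcal/mol; between -1.1 kcal/mol and +0.1 kcal/mol lie eight of ten: this step lies inside that span. The class's median move, -0.4 kcal/mol, is small: what counts on a next step of this class computed alike is the allowance: the barrier at B3LYP/def2-SVP with the median added came within 0.7 kcal/mol of the barrier at B3LYP-D3(BJ)/def2-SVP in eight of ten or more of these steps. On this step itself 66.4 kcal/mol with the median added gives 66.0 kcal/mol, 0.3 kcal/mol from the 66.3 kcal/mol at B3LYP-D3(BJ)/def2-SVP: within that allowance; without the median added the miss is 0.1 kcal/mol; this step is itself among the 181 steps counted.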